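`CO[C-:7]([CH:3]=[CH2:8])[N+:6](C)=[CH2:4]`

A methoxy group and a vinyl group sit on C7, and a methyl group sits on the neighbouring N6, in the step drawn as `CO[C-:7]([CH:3]=[CH2:8])[N+:6](C)=[CH2:4]>>CO[C:7]1=[CH:3][CH2:8][CH2:4][N:6]1C`.

The step drawn here, read from left to right, is a 1,5-electrocyclisation of a C-vinyl azomethine ylide.

What does the left side hold? It is one open-chain molecule, neutral overall, with a formal negative charge on C7 and a formal positive charge on N6. C7 is bonded to the oxygen of the methoxy group, to N6 and to C3. C3 bears one hydrogen and is double-bonded to C8, a methylene end. N6 bears its methyl group and is double-bonded to C4, the other methylene end. The five atoms C8, C3, C7, N6 and C4 form a chain with a methylene at each end.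

What sits at the two carbons that join? Each of C4 and C8 carries two hydrogens and nothing else. The substituents stand on the inner atoms of the chain: the methyl group on N6, next to C4, and the methoxy group on C7, two bonds from C8.

Which bonds change? The two methylene ends are joined: C4-C8 forms. It is the one new bond, and no bond breaks. C3-C8 drops to a single bond. N6-C4 drops to a single bond. C7-C3 rises to a double bond.

What is new in the product? `CO[C:7]1=[CH:3][CH2:8][CH2:4][N:6]1C` is a five-membered ring of N6, C7, C3, C8 and C4 with no formal charges. C7 now bears the methoxy group and the ring double bond to C3, and N6 bears its methyl group and three single bonds.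

Counted from the reactant at its lowest located minimum: electronic energies, gas phase, geometries from B3LYP-D3(BJ)/def2-SVP throughout. This step's barrier reads 11.3 kcal/mol at M06-2X/def2-TZVP and 8.8 kcal/mol at ωB97M-V/def2-TZVP, a move by -2.5 kcal/mol. Over 93 steps of the class, computed alike, that change has a median of -1.6 kcal/mol; its middle eight tenths run from -2.4 kcal/mol to -1.4 kcal/mol: this step lies under the lower end of that span. In eight of ten or more of these steps the class's median, added to the barrier at M06-2X/def2-TZVP, gave the barrier at ωB97M-V/def2-TZVP to within 0.8 kcal/mol: on a next step of the class computed alike allow for that much. On this step itself 11.3 kcal/mol with the median added gives 9.7 kcal/mol, 0.9 kcal/mol from the 8.8 kcal/mol at ωB97M-V/def2-TZVP: outside that allowance; without the median added the miss is 2.5 kcal/mol; this step is one of the 93 steps counted.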